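The bonds to be made in `NC(=O)[C:6](CCCC/[CH:3]=[CH:2]/[CH:5]=[CH2:9])=[CH2:7]>>NC(=O)[C@:6]12CCCC[C@H:3]1[CH:2]=[CH:5][CH2:9][CH2:7]2` are C9-C7 and C3-C6. No bond breaks as drawn. C2-C3, C5-C9 and C6-C7 each drop to a single bond, and C2-C5 rises to a double bond.

Read from the left, the reactant is one open chain with an unsaturated unit at each end. At one end the diene runs over C3, C2, C5 and C9, and C9 is a methylene end. At the other end stands the alkene of C6 and C7: C7 is a methylene end and C6 bears the primary amide group. Four methylene groups link C3 to C6. Each new bond joins an end of the diene to an end of the alkene, so the step is an intramolecular Diels-Alder reaction. C3-C6 closes a ring through the four methylene groups, and C9-C7 closes another ring through C2 and C5.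

The product as drawn is a bicycle of two six-membered rings that share one carbon-carbon bond. The shared bond is C3-C6, so C3 and C6 are the fusion atoms of the bicycle; C6 keeps the amide group and C3 keeps its hydrogen. Three carbon-carbon double bonds stand on the left of the arrow and one on the right, and that one is C2-C5. C9-C7 and C3-C6 form in the same step, and the transition state of this step is cis, with the amide carbonyl group s-trans to the C6-C7 double bond. How high is the barrier to this closure?

Energies are electronic, at B3LYP-D3(BJ)/def2-SVP; the barrier is counted from the minimum at the reactant end of the path; each number in a solvent rests on single points at the gas-phase geometries and is set against the gas phase; 0.5 kcal/mol or less counts as about the same. For this closure the calculation finds a barrier of 17.3 kcal/mol in the gas phase. In the conductor-like model acetonitrile leaves the barrier unchanged to the tenth of a kcal/mol and toluene leaves it unchanged to the tenth of a kcal/mol: both count as about the same as in the gas phase. The amide group stays on C6 from the reactant to the product. In SMD acetonitrile leaves the barrier unchanged to the tenth of a kcal/mol and toluene lowers it by 0.1 kcal/mol: both count as about the same as in the gas phase. The four methylene groups join C3 and C6 on both sides of the arrow. For each solvent the two continuum models, the conductor-like one and SMD, give barriers within 0.5 kcal/mol of each other. The charges are IAO charges. The labelled atoms are the six carbons C2, C3, C5, C9 of the diene and C6, C7 of the alkene as drawn; at them C9-C7 and C3-C6 form, C2-C5 rises to a double bond, and C2-C3, C5-C9 and C6-C7 drop to single bonds. Signs aside, the labelled atoms bear about as much charge at the transition state as at the reactant end of the path. In every 100 steps computed alike whose labelled atoms bear about as much charge, signs aside, at the transition state, acetonitrile in the conductor-like model lowers the barrier in 46, raises it in 18 and leaves it about the same in 36: this step belongs to the 36 with about the same barrier; in SMD acetonitrile leaves this step's barrier about the same.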